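The bonds to make and break stand in the labels of `[CH3:1][OH:6].CC(C)(C)OC[C:8](C)=[O:4]>>[CH2:1]=[O:6].CC(C)(C)OC[C@H:8](C)[OH:4]`: H1-C8 and H6-O4 have to form, H1-C1 and O6-H6 have to break. The step drawn here, read from left to right, is an uncatalysed transfer of two hydrogens from an alcohol to a carbonyl group. The alcohol is methanol, `[CH3:1][OH:6]`. Its carbon, C1, carries three hydrogens, one of them H1, and its oxygen, O6, carries H6. The carbonyl partner is a ketone, `C[C:8](=[O:4])COC(C)(C)C`. Its carbonyl carbon, C8, is double-bonded to O4 and carries two carbon groups, a methyl group and a methylene group. The methylene carbon is bonded to an ether oxygen, and that oxygen carries a tert-butyl group. Neither molecule has a ring or a formal charge. The ether oxygen and the tert-butyl group stand on the ketone as drawn and again on the alcohol product as drawn, and none of their bonds changes. Six atoms take part in the changes, four from methanol (C1, O6, H6, H1) and two from the ketone (C8, O4). H1 is bonded to carbon on each side of the arrow: it leaves C1 and ends on C8. H6 is bonded to oxygen on each side: it leaves O6 and ends on O4. C1-O6 rises to a double bond, and C8-O4 drops to a single bond. The products are formaldehyde, `[CH2:1]=[O:6]`, with two hydrogens left on C1, and an alcohol, `C[C@H:8]([OH:4])COC(C)(C)C`, whose C8 now bears the former H1, the hydroxyl oxygen O4 with the former H6, the methyl group and the methylene group. C8 is a stereocentre in that alcohol, and one configuration is drawn. Electronic energies in the gas phase, barriers from the separated molecules; both levels on geometries from B3LYP-D3(BJ)/def2-SVP. 26.5 kcal/mol at B3LYP/def2-SVP, 21.8 kcal/mol at B3LYP-D3(BJ)/def2-SVP: this step's barrier moves by -4.7 kcal/mol between the two. Among the 92 steps of its class computed alike the median move is -5.1 kcal/mol; between -6.5 kcal/mol and -4.1 kcal/mol lie eight of ten: this step lies inside that span. What to allow for on a next step of this class computed alike: 1.4 kcal/mol around the barrier at B3LYP/def2-SVP with the class's median added, as in eight of ten or more of these steps. On this step itself 26.5 kcal/mol with the median added gives 21.4 kcal/mol, 0.4 kcal/mol from the 21.8 kcal/mol at B3LYP-D3(BJ)/def2-SVP: within that allowance; taken as it is, the barrier at B3LYP/def2-SVP misses that at B3LYP-D3(BJ)/def2-SVP by 4.7 kcal/mol; this step is itself among the 92 steps counted. With the geometries unchanged, a better level, ωB97M-V/def2-TZVP, gives this step a barrier of 31.0 kcal/mol.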